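What could the forecaster see, and what was hidden from it? It had the drawn structures, the list of bonds that change, and the name of the method. It had no geometry and no energy. The reactant is `C[CH:1]([CH3:3])[CH:2](N)[NH:7]N`, and the two products are `C/[CH:1]=[CH:2]/N` and `N[NH:7][CH3:3]`. Reading the drawings side by side gives the bookkeeping. C3 is a methyl carbon on C1 in the reactant and sits on N7 in the product. C3-N7 forms. C1-C3 breaks. C2-N7 breaks. C2-C1 rises to a double bond. The four reacting atoms make a ring of four at the transition state.

What did the forecaster make of this? The forecaster reasoned that a methyl carbon handed over inside so tight a ring could not bond well to its old and its new partner at once. It reasoned that the new double bond would give little support while the other bonds were partly broken. The forecaster thought that the amino group on C2 would help only a little, and that nothing in the substrate would push the cost down strongly. A high barrier was therefore expected. For the geometry, the forecaster assumed that methyl transfer between a carbon and a nitrogen would be close to symmetric. It expected both partial bonds to the methyl carbon to be stretched, with the new one to nitrogen slightly the longer. With breaking and forming thought to be in balance, the forecaster judged that the transition state would be central.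

What has to be known before any of this can be checked? The geometry of the saddle point comes before everything else. The calculation gives C3-N7 at 2.00 Å and C1-C3 at 2.53 Å and C2-N7 at 1.66 Å at the transition state.

Lengths alone do not say how much bonding is left, and a second yardstick is needed. On what the next quantities mean: the bond orders are of Wiberg's kind, in the IAO basis and the charges are IAO charges, at B3LYP-D3(BJ)/def2-SVP on the data set's geometries. The ring at the saddle point shows a C3-N7 bond order of 0.50 at the transition state and a C1-C3 bond order of 0.40. The third side of the ring has a C2-N7 bond order of 0.70, and the fourth has a C2-C1 bond order of 1.18. How far has each bond come as a share of its own change? On the methyl carbon's two bonds: C3-N7 has made 48% of its change in bond order, and C1-C3 has made 61% of its change in bond order. On the bond from C2 to nitrogen: C2-N7 has made 29% of its change in bond order. For the two breaking bonds the calculation says that C1-C3 is further along than C2-N7 at the transition state. Over the whole ring, on average the three forming and breaking bonds stand at 46% of their change in bond order at the transition state.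

Now the energies, and with them the question of what they are counted from and whose they are. On the convention: barriers are counted from the reactant as the data set optimised it on its own; unless something else is named they are given in electronic energy, in the gas phase, at B3LYP-D3/TZVP. The RGD1 data set reports no path followed from this saddle point at a DFT level; it assigned the saddle point to this reaction with a trained classifier; the energies, at B3LYP-D3/TZVP, are the set's own, and the bond orders and charges are ours, at B3LYP-D3(BJ)/def2-SVP on the set's geometries. How high is the saddle point? The calculation gives a barrier in electronic energy at B3LYP-D3/TZVP in the gas phase (above the reactant as the data set optimised it on its own) that comes to 99.9 kcal/mol. What does the fragmentation itself cost? The calculation gives a 21.1 kcal/mol reaction energy in electronic energy at B3LYP-D3/TZVP in the gas phase (between the molecules of the two sides, each as the data set optimised it on its own). For the back reaction it gives a 78.8 kcal/mol reverse barrier in electronic energy at B3LYP-D3/TZVP in the gas phase (above the separate products, each as the data set optimised it on its own).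

That leaves the verdicts, item by item. On the forming bond: the blind forecast of 2.15 Å for C3-N7 at the transition state is 0.15 Å longer than the calculated value and counts as a hit. On the breaking carbon-carbon bond: the forecast of 2.10 Å for C1-C3 is 0.43 Å shorter than the calculated value. On the character of the saddle point: the blind forecast that the transition state would be central holds: this is a central transition state. On the barrier: the blind forecast of 65.0 kcal/mol for the barrier in electronic energy at B3LYP-D3/TZVP in the gas phase (above the reactant as the data set optimised it on its own) lies 34.9 kcal/mol under the calculated value.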